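Bonds to make and break in `O=[c:7]1[o:5][n:9][c:4](-[c:1]2ccccc2C2CCCC2)[o:8]1>>O=[C:7]=[O:5].c1cc[c:1]([N:9]=[C:4]=[O:8])c(C2CCCC2)c1`: C1-N9 forms; C1-C4, N9-O5 and C7-O8 break.

The step drawn here, read from left to right, is a loss of carbon dioxide from a dioxazolone to an isocyanate (the Lossen type).

Reactant first. The heterocycle is a five-membered ring of C7, O5, N9, C4 and O8, in that order, with O8 closing back onto C7. C7 is the carbonyl carbon: it holds an unlabelled exocyclic oxygen by a double bond, and it is singly bonded to the two ring oxygens, O5 and O8. Three oxygens stand on that one carbon. O5 links C7 to N9, and N9 carries a double bond to C4. C4 bears no hydrogen; its third neighbour, beside N9 and O8, is C1, a carbon of a benzene ring. On the ring carbon next to C1, in the ortho position, stands a cyclopentyl group, a saturated five-membered carbocycle joined through one of its carbons. N9 has no substituent beyond C4 and O5, and O5 and O8 have nothing beyond their two ring bonds. The cyclopentyl group and the bonds of the benzene ring are not among the bonds that change.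

The ring opens at N9-O5 and C7-O8, and two fragments result. One is carbon dioxide, `O=[C:7]=[O:5]`: C7 keeps its exocyclic oxygen, and O5-C7 rises to a double bond. The other is the isocyanate `[O:8]=[C:4]=[N:9][c:1]1ccccc1C1CCCC1`: C1-N9 is the new bond, N9 now bears the aryl ring and C4, and C4-O8 rises to a double bond, with C4 bearing N9 and O8 alone.

Gas phase, electronic energies, barriers from the reactant at its lowest located minimum; the geometries come from B3LYP-D3(BJ)/def2-SVP.

-3.4 kcal/mol: by so much this step's barrier moves from B3LYP-D3(BJ)/def2-SVP, 38.4 kcal/mol, to B3LYP-D3(BJ)/def2-TZVP, 35.0 kcal/mol.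

Eight of ten of the 132 steps of its class computed alike show a move between -4.5 kcal/mol and -3.1 kcal/mol, with a median of -3.9 kcal/mol: this step lies inside that span.

In eight of ten or more of these steps the class's median, added to the barrier at B3LYP-D3(BJ)/def2-SVP, gave the barrier at B3LYP-D3(BJ)/def2-TZVP to within 0.8 kcal/mol: on a next step of the class computed alike allow for that much.

Held against this step: the sum, 34.5 kcal/mol, lies 0.5 kcal/mol from the barrier at B3LYP-D3(BJ)/def2-TZVP, 35.0 kcal/mol: inside the allowance. B3LYP-D3(BJ)/def2-TZVP puts this step's barrier too low: on the same geometries ωB97M-V/def2-TZVP gives 42.6 kcal/mol.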